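Start with what hangs on the reacting atoms. In the alkene `C[C:5](C)=[CH:4]c1cccnc1`, C5 carries two methyl groups and no hydrogen, while C4 carries one hydrogen and a pyridine ring, attached at a carbon one atom away from the ring nitrogen. The other partner, `[CH2:3]=[S+:9][O-:1]`, is small: C3 is a methylene end with two hydrogens, double-bonded to S9, and S9 carries O1. As drawn, S9 has a positive formal charge and O1 a negative one. C3, S9 and O1 make a chain of three atoms with a carbon at one end and an oxygen at the other. The product is `C[C:5]1(C)[O:1][S:9][CH2:3][C@@H:4]1c1cccnc1`.

Read the product ring atom by atom: C5, O1, S9, C3, C4, and back to C5. That is a five-membered ring with oxygen and sulfur side by side and no formal charge on either. So the three-atom chain has bridged the alkene: its carbon end, C3, is now bonded to C4, the carbon with the pyridine ring, and its oxygen end, O1, is now bonded to C5, the carbon with the two methyl groups. Two bonds form, C3-C4 and O1-C5, in the same step. C3-S9 drops to a single bond. C4-C5 drops to a single bond as well. C5 ends up with four neighbours other than hydrogen: two methyl carbons, O1 and C4. C4 becomes a stereocentre, drawn with one configuration, its neighbours being C3, C5, the pyridine ring and its hydrogen. At the saddle point the reacting atoms form a ring of five atoms, and the transition state is exo.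

Each number in a solvent rests on single points at the gas-phase geometries, in electronic energy at B3LYP-D3(BJ)/def2-SVP, and is set against the gas phase; the barrier is counted from the complex of the two partners; up to 0.5 kcal/mol counts as about the same. The calculation gives this step a barrier of 18.1 kcal/mol in the gas phase. S9 stays bonded to both O1 and C3 in the product. For acetonitrile, the conductor-like model raises the barrier by 0.2 kcal/mol; SMD lowers it by 0.6 kcal/mol: the first counts as about the same as in the gas phase. C5 keeps both of its methyl groups in the product. For toluene, the conductor-like model raises the barrier by 0.1 kcal/mol; SMD lowers it by 0.5 kcal/mol: both count as about the same as in the gas phase. C4 keeps its hydrogen and its pyridine ring in the product. Between the two solvents in the conductor-like model the barrier differs by 0.1 kcal/mol, which counts as about the same. The ring nitrogen of the pyridine carries no label. Charges are IAO charges. The labelled atoms are the methylene carbon C3, the sulfur S9, the oxygen O1 and the alkene carbons C4 and C5; at them C3-C4 and O1-C5 form, C3-S9 and C4-C5 each go to a single bond, and S9-O1 is drawn single on both sides. At the transition state the labelled atoms bear 0.36 e less charge, signs aside, than at the reactant end of the path. Take 100 steps computed alike whose labelled atoms bear over 0.10 e less charge, signs aside, at the transition state: acetonitrile in the conductor-like model lowers the barrier in 31 of them, leaves it about the same in 35 and raises it in 34; this step is among the 35 with about the same barrier; in SMD acetonitrile lowers this step's barrier.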